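How much does the barrier of this step differ from one level of theory to another?

Take the reaction as drawn, `Br/[CH:5]=[CH:3]/[CH:7]=[CH2:8].Fc1cccc(C[CH:2]=[O:1])c1>>Fc1cccc(C[C@@H:2]2[CH2:8][CH:7]=[CH:3][C@H:5](Br)[O:1]2)c1`: the bromine sits on C5 at one end of the diene, C3 and C7 stand in the middle of it, and C8 is a bare methylene end. In the other partner, C2 is the aldehyde carbon, double-bonded to O1, and it carries a methylene group that leads to a benzene ring with a fluorine on it. Comparing the two sides of the drawing, C8-C2 forms and C5-O1 forms, and a six-membered ring closes that holds O1 and keeps the bromine on C5. In the same step C7-C3 rises to a double bond, while C8-C7, C3-C5 and C2-O1 each drop to a single bond.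

The step drawn here, read from left to right, is a hetero-Diels-Alder reaction of a diene with a heterodienophile.

The saddle point and the minima on both sides were optimised at B3LYP-D3(BJ)/def2-SVP, and every other level here is a single-point energy on those structures. At the saddle point the reacting atoms form a ring of six atoms, and the transition state is endo.

Now your question can be put precisely. What does going from the geometry's own level to each of the others do to the barrier? How high is the barrier at each level? And what reaction energy does each level give?

Unless something else is named, an energy here is an electronic energy at B3LYP-D3(BJ)/def2-SVP in the gas phase and a barrier is counted from the separated molecules.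

Let us take the shifts first, going through the levels by their names. With B3LYP-D3(BJ)/def2-SVP as the reference, B3LYP/def2-SVP//B3LYP-D3(BJ)/def2-SVP gives a barrier, counted from the separated molecules, that is 12.7 kcal/mol higher, in electronic energy in the gas phase. Turning to the other basis set under that name, with B3LYP-D3(BJ)/def2-SVP as the reference, B3LYP/6-31G(d)//B3LYP-D3(BJ)/def2-SVP gives a barrier, counted from the separated molecules, that is 12.2 kcal/mol higher, in electronic energy in the gas phase (this shift includes the effect of dropping the dispersion correction). With the dispersion term on that basis set, with B3LYP-D3(BJ)/def2-SVP as the reference, B3LYP-D3(BJ)/6-31G(d)//B3LYP-D3(BJ)/def2-SVP moves the barrier, counted from the separated molecules, by no more than 0.5 kcal/mol, in electronic energy in the gas phase: the two values count as about the same. Moving to a different name, with B3LYP-D3(BJ)/def2-SVP as the reference, M06-2X/6-31G(d)//B3LYP-D3(BJ)/def2-SVP gives a barrier, counted from the separated molecules, that is 3.0 kcal/mol higher, in electronic energy in the gas phase. For the last of the levels, with B3LYP-D3(BJ)/def2-SVP as the reference, ωB97X-D/def2-TZVP//B3LYP-D3(BJ)/def2-SVP gives a barrier, counted from the separated molecules, that is 7.8 kcal/mol higher, in electronic energy in the gas phase.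

Now for the barriers themselves, in that order of levels. The starting point is a barrier of 16.2 kcal/mol above the separated molecules, in electronic energy at B3LYP-D3(BJ)/def2-SVP in the gas phase. Next comes a barrier of 28.9 kcal/mol above the separated molecules, in electronic energy at B3LYP/def2-SVP//B3LYP-D3(BJ)/def2-SVP in the gas phase. Then there is a barrier of 28.4 kcal/mol above the separated molecules, in electronic energy at B3LYP/6-31G(d)//B3LYP-D3(BJ)/def2-SVP in the gas phase. The step also has a barrier of 15.7 kcal/mol above the separated molecules, in electronic energy at B3LYP-D3(BJ)/6-31G(d)//B3LYP-D3(BJ)/def2-SVP in the gas phase. Among the remaining two, one is a barrier of 19.2 kcal/mol above the separated molecules, in electronic energy at M06-2X/6-31G(d)//B3LYP-D3(BJ)/def2-SVP in the gas phase. The other is a barrier of 24.0 kcal/mol above the separated molecules, in electronic energy at ωB97X-D/def2-TZVP//B3LYP-D3(BJ)/def2-SVP in the gas phase.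

The reaction energies come in the same order, and you can set them beside each other in the same way. The starting point here is a -33.1 kcal/mol reaction energy between the separate, relaxed molecules of the two sides, in electronic energy at B3LYP-D3(BJ)/def2-SVP in the gas phase. Next comes a -23.9 kcal/mol reaction energy between the separate, relaxed molecules of the two sides, in electronic energy at B3LYP/def2-SVP//B3LYP-D3(BJ)/def2-SVP in the gas phase. Then there is a -24.9 kcal/mol reaction energy between the separate, relaxed molecules of the two sides, in electronic energy at B3LYP/6-31G(d)//B3LYP-D3(BJ)/def2-SVP in the gas phase. The step also has a -34.1 kcal/mol reaction energy between the separate, relaxed molecules of the two sides, in electronic energy at B3LYP-D3(BJ)/6-31G(d)//B3LYP-D3(BJ)/def2-SVP in the gas phase. Among the remaining two, one is a -38.7 kcal/mol reaction energy between the separate, relaxed molecules of the two sides, in electronic energy at M06-2X/6-31G(d)//B3LYP-D3(BJ)/def2-SVP in the gas phase. The other is a -30.4 kcal/mol reaction energy between the separate, relaxed molecules of the two sides, in electronic energy at ωB97X-D/def2-TZVP//B3LYP-D3(BJ)/def2-SVP in the gas phase.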